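`[CH2:7]=[N+:8]=[N-:6].Fc1c(F)c(F)c([C:1]#[CH:2])c(F)c1F>>Fc1c(F)c(F)c([C:1]2=[CH:2][CH2:7][N:8]=[N:6]2)c(F)c1F`

`[CH2:7]=[N+:8]=[N-:6].N#Cc1cccc([C:1]#[CH:2])c1>>N#Cc1cccc([C:1]2=[CH:2][CH2:7][N:8]=[N:6]2)c1`

Read from left to right, both reactions drawn here are of one class: each is a 1,3-dipolar cycloaddition of a diazo compound to an alkyne.

Both reactions start from the same diazomethane, a chain of three atoms: the methylene carbon C7, the central nitrogen N8 with a formal positive charge, and the end nitrogen N6 with a formal negative charge. Both also use a terminal alkyne, with a hydrogen on C2 and an aryl ring on C1. In the pentafluorophenyl member and the 3-cyanophenyl member alike, two bonds form, C7-C2 and N6-C1, and none breaks. C7-N8 drops to a single bond, and the C2-C1 triple bond becomes a double bond.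

The one change is the aryl ring on C1, an atom that gains a bond. In the pentafluorophenyl member, all five free ring carbons carry fluorine, including the two right next to the ring carbon bonded to C1. In the 3-cyanophenyl member, one cyano group stands at the meta position of the ring, and the other four free ring carbons carry hydrogen. This cyano group is further off, on the ring and away from the reacting atoms.

Each product is a ring of five atoms: C1, C2, C7, N8 and N6. C1 and C2 are joined by a double bond, and so are the two nitrogens. C7 is now a methylene carbon between C2 and N8, and the aryl ring stays on C1.

The two barriers have the same kind of zero: the separated molecules; every barrier below is an electronic energy in the gas phase; one set of geometries, from B3LYP-D3(BJ)/def2-SVP, serves both levels; which barrier is the lower is said only for gaps over 1.0 kcal/mol.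

At M06-2X/def2-TZVP, the pentafluorophenyl member has a barrier of 14.8 kcal/mol and the 3-cyanophenyl member one of 16.4 kcal/mol; the pentafluorophenyl member's is the lower by 1.6 kcal/mol.

At ωB97M-V/def2-TZVP the calculation gives 13.9 kcal/mol for the pentafluorophenyl member and 15.5 kcal/mol for the 3-cyanophenyl member; the pentafluorophenyl member's is the lower by 1.6 kcal/mol.

The pentafluorophenyl member's barrier moves by -0.9 kcal/mol from M06-2X/def2-TZVP to ωB97M-V/def2-TZVP, the 3-cyanophenyl member's by -0.9 kcal/mol; the gap, the 3-cyanophenyl member's barrier less the pentafluorophenyl member's, stays at +1.6 kcal/mol: unchanged to the tenth.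

With 412 pairs of 386 reactions of this class counted, a barrier's move has a median size of 1.7 kcal/mol, a gap's move one of 0.2 kcal/mol, and eight of ten gaps move by no more than 0.5 kcal/mol; counted over the 314 pairs whose gap is called at M06-2X/def2-TZVP: the same order at ωB97M-V/def2-TZVP in 297, the other order in none, too close to call in 17; the count takes in this pair too.

Turning to a further pair of the class, the gap at M06-2X/def2-TZVP carries over to ωB97M-V/def2-TZVP as it is, within 0.5 kcal/mol in eight cases of ten; a single barrier is another matter: its median move, 1.7 kcal/mol, is at least twice the gap's, 0.2 kcal/mol; none of these numbers says how accurate either level is.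

This pair's gap moves by 0.0 kcal/mol, within the allowance of 0.5 kcal/mol; the order of the two holds, with the pentafluorophenyl member the lower at M06-2X/def2-TZVP as at ωB97M-V/def2-TZVP.

How often such an estimate holds was counted on some computed cases of the class; for further cases it may hold less often.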